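Exam question: follow the reaction `C[S:7]CC1OCCO1.C1CC1[CH2:3][Cl:9]>>C[S@+:7](CC1OCCO1)[CH2:3]C1CC1.[Cl-:9]` from its reactant end to its product end, and state where its transition state lies and how high its barrier stands.

Answer: two bonds have to change. S7-C3 forms and C3-Cl9 breaks. S7 is the sulfur of the first reactant, `C[S:7]CC1OCCO1`. It starts with two bonds to carbon: one to a methyl group and one to a methylene group, which is attached to a five-membered ring holding two oxygen atoms. C3 is the methylene carbon of the second reactant, `C1CC1[CH2:3][Cl:9]`. It starts with bonds to Cl9, to two hydrogens and to a three-membered carbon ring. On the right of the reaction, S7 bears three carbon groups and a formal positive charge, and Cl9 stands alone as chloride with a formal negative charge. C3 keeps its two hydrogens and its bond to the three-membered ring. Neither ring loses a bond, and the methyl group stays on S7. The change of bonds is confined to S7, C3 and Cl9.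

As drawn, from left to right, this step is a bimolecular alkylation of a sulfide by an alkyl halide to a sulfonium salt. The path has a single stage.

Any energy or bond order needs its terms fixed, and these hold for the whole answer. Barriers are counted from the complex of the two partners; unless something else is named they are given in electronic energy, in a conductor-like polarizable continuum model of acetonitrile, at B3LYP-D3(BJ)/ma-def2-SVP (with p functions on hydrogen); the geometries were optimised in that medium too. Bond orders are Wiberg bond orders in the IAO basis and charges are IAO charges.

Two pairs of atoms are the ones to watch along the path: S7 with C3, where the new bond has to appear, and C3 with Cl9, where the old bond has to go. In the calculation, at 24% of the stretch of the path in which the bonds change the electronic energy at B3LYP-D3(BJ)/ma-def2-SVP (with p functions on hydrogen) in a conductor-like polarizable continuum model of acetonitrile is 12.4 kcal/mol above the complex of the two partners, with S7-C3 at 2.92 Å (bond order 0.09), C3-Cl9 at 2.27 Å (0.60).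

Where does the transition state lie? The transition state comes at 50% of the stretch of the path in which the bonds change.

How far have the bond changes come at that point? Judged by how far the bond changes have come at the transition state, 51% on average (under 40% early, over 60% late), the transition state is central; the per cent of the stretch says where it lies on the way, which is another measure.

How high is the barrier? The climb comes out as a barrier in electronic energy above the complex of the two partners at B3LYP-D3(BJ)/ma-def2-SVP (with p functions on hydrogen) in a conductor-like polarizable continuum model of acetonitrile that comes to 15.6 kcal/mol. Beside it stands a barrier in electronic energy above the complex of the two partners at ωB97M-V/def2-TZVP//B3LYP-D3(BJ)/ma-def2-SVP (with p functions on hydrogen) in a conductor-like polarizable continuum model of acetonitrile that comes to 25.0 kcal/mol.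

The atoms to look at next are again S7, C3 and Cl9. On the computed path, at 97% of the stretch of the path in which the bonds change the electronic energy at B3LYP-D3(BJ)/ma-def2-SVP (with p functions on hydrogen) in a conductor-like polarizable continuum model of acetonitrile is 5.4 kcal/mol above the complex of the two partners, with S7-C3 at 2.04 Å (bond order 0.83), C3-Cl9 at 3.09 Å (0.03).

The point at 97% of that stretch is not the path's end: its energy stands 10.3 kcal/mol above the minimum at the product end of the path. The calculation gives a -4.9 kcal/mol reaction energy in electronic energy between the minima at the two ends of the path at B3LYP-D3(BJ)/ma-def2-SVP (with p functions on hydrogen) in a conductor-like polarizable continuum model of acetonitrile.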